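Start with the groups on the reacting atoms in this reaction, `C=[C:4](C(C)=O)[N+:8]#[C-:9]>>C=[C:4](C(C)=O)[C:9]#[N:8]`. C4 carries a methylene end through a double bond, an acetyl group through a single bond, and the nitrogen N8 of an isocyano group. Sorted by what happens to the bonds, this step stands with steps that start from one molecule, from a public data set, recomputed alike, in which likewise a carbon-carbon bond forms and a carbon-nitrogen bond breaks. Membership goes by the changing bonds and by which of them share an atom, not by what else the molecule bears; the largest member has 10 non-hydrogen atoms.

What are you looking at in the reactant? It is an open chain of seven non-hydrogen atoms with no ring anywhere, and it is an isocyanide. N8 stands between two carbons: a single bond leads to C4 and a triple bond leads to C9. N8 bears the formal positive charge and C9 the formal negative charge. C9 is the terminal atom, bound to N8 alone, and it carries no hydrogen. Which bonds have to change? There are two, and each has C4 at one end. C4-C9 forms, a new carbon-carbon bond. C4-N8 breaks. What do you get? The product is `C=[C:4]([C:9]#[N:8])C(C)=O`, in which C4 bears a cyano group, attached through C9, with N8 now the terminal atom. Neither atom carries a formal charge any longer.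

Geometries from B3LYP-D3(BJ)/def2-SVP; on them electronic energies in the gas phase, barriers from the minimum at the reactant end of the path. +0.3 kcal/mol: by so much this step's barrier moves from B3LYP/def2-SVP, 41.4 kcal/mol, to B3LYP-D3(BJ)/def2-SVP, 41.7 kcal/mol. The 155 steps of its class computed alike show +0.3 kcal/mol in the median for that change, eight of ten between -0.3 kcal/mol and +0.8 kcal/mol: this step lies inside that span. The class's median move is small, +0.3 kcal/mol, so it is the allowance that counts; the barrier at B3LYP-D3(BJ)/def2-SVP of a next step computed alike is estimated by its barrier at B3LYP/def2-SVP with the class's median added, give or take 0.6 kcal/mol: the sum lay that near in eight of ten or more of the steps counted. With nothing added this step's barriers at B3LYP/def2-SVP and at B3LYP-D3(BJ)/def2-SVP lie 0.3 kcal/mol apart; once the median is added the distance is 0.0 kcal/mol (the sum: 41.7 kcal/mol): within the allowance. The 155 steps counted include this step.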